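Which bonds change in `C[Se@:1](=[O:5])[CH2:2][CH2:7]C1CCC1>>C[Se:1][OH:5].C1CC([CH:7]=[CH2:2])C1`? As drawn, from left to right, this step is a selenoxide syn elimination. Three drawn bonds have to change: H7-O5 forms, while H7-C7 and C2-Se1 break. In the reactant, Se1 carries a methyl group, a doubly bonded oxygen, O5, and the methylene carbon C2, and it is drawn as a stereocentre. C2 is joined to C7, which bears H7, one further hydrogen and a cyclobutyl group attached through one of its four ring carbons. H7 passes from C7 to O5. C7-C2 rises to a double bond. One product is the molecule in which Se1 holds the methyl group and O5, with the former H7 on O5 and the selenium-oxygen bond drawn single. The other is vinylcyclobutane, whose C2 is a methylene end and whose C7 holds the ring. The level is B3LYP-D3(BJ)/def2-SVP throughout, and the kind of energy is electronic; a barrier is counted from the reactant at its lowest located minimum; no structure was relaxed in a solvent model: each such model acts on the gas-phase geometries as they are. This step has a barrier of 19.1 kcal/mol in the gas phase and one of 20.8 kcal/mol in a conductor-like polarizable continuum model of toluene; the shift with the change of medium is +1.7 kcal/mol. Looking at all 134 counted steps of this class, eight of ten shifts lie from +0.4 kcal/mol to +1.5 kcal/mol, around a median of +1.1 kcal/mol; this step, itself counted, lies above that span. When a further step of the class is taken up, the barrier in the gas phase plus 1.1 kcal/mol serves as the estimate of the one in the conductor-like model of toluene, plus or minus 0.7 kcal/mol, the farthest that the span runs from its median; no error of a continuum model is in that margin, only the spread of the shift; more than half of the median shift is margin here (0.7 kcal/mol of 1.1 kcal/mol): the direction carries to a further step, the size much less so. Worked through for this step, 19.1 kcal/mol plus 1.1 kcal/mol equals 20.2 kcal/mol, beside 20.8 kcal/mol computed in the conductor-like model of toluene; the two lie 0.6 kcal/mol apart, inside the margin; without the 1.1 kcal/mol of the rule the gap is 1.7 kcal/mol; the margin goes by the span's longer side, so a step past the end that lies nearer the median may still be inside it. B3LYP-D3(BJ)/def2-SVP puts this step's gas-phase barrier too low: on the same geometries ωB97M-V/def2-TZVP gives 26.9 kcal/mol.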